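In `C[C:8](/[CH:1]=[CH:9]/c1ccc([N+](=O)[O-])cc1)=[N+:6]=[N-:4]>>C[C:8]1=[CH:1][C@H:9](c2ccc([N+](=O)[O-])cc2)[N:4]=[N:6]1`, one bond has to be made, C9-N4, and no bond is broken. The reactant carries a methyl group and a diazo unit on C8, with N6 attached to C8 and N4 at the open end of the chain. C8 is also joined to C1, and C1 is double-bonded to C9, which bears the para-nitrophenyl group. The new bond therefore joins the open end of the diazo unit to the alkene carbon that holds the aryl ring. The product contains a five-membered ring with two adjacent nitrogen atoms and one carbon-carbon double bond. In the same step, C1-C8 rises to a double bond, and C9-C1 and C8-N6 each drop to a single bond. C9 ends as a ring carbon with one hydrogen and the aryl group, and the methyl group stays on C8.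

As drawn, from left to right, this step is a 1,5-electrocyclisation of a vinyldiazo compound to a 3H-pyrazole.

Two questions are open. How high does the saddle point lie above the reactant, and how much of that number depends on the method chosen for the energy? A barrier needs a convention before it is a number: energies are given in electronic energy at ωB97M-V/def2-TZVP//B3LYP-D3(BJ)/def2-SVP in the gas phase and a barrier is counted from the minimum at the reactant end of the path, unless something else is named. For this step, the calculation finds a 22.7 kcal/mol barrier above the minimum at the reactant end of the path, in electronic energy at ωB97M-V/def2-TZVP//B3LYP-D3(BJ)/def2-SVP in the gas phase.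

The same saddle point can carry several numbers, and the structures stay as they are for that comparison, with the energy evaluated anew on each one. On the geometries optimised at B3LYP-D3(BJ)/def2-SVP, the saddle point's and those of the minima on both sides, the barrier in electronic energy above the minimum at the reactant end of the path in the gas phase comes to 22.3 kcal/mol at B3LYP-D3(BJ)/def2-SVP, 20.4 kcal/mol at B3LYP-D3(BJ)/6-31G(d), 25.8 kcal/mol at M06-2X/def2-TZVP, 22.6 kcal/mol at PBE0-D3(BJ)/def2-SVP and 22.7 kcal/mol at ωB97M-V/def2-TZVP.

The yardstick for the shifts is the level at which the geometries were optimised. Each shift is a difference between two numbers for one and the same saddle point. When the basis set alone is exchanged, with B3LYP-D3(BJ)/def2-SVP as the reference, B3LYP-D3(BJ)/6-31G(d)//B3LYP-D3(BJ)/def2-SVP gives a barrier, counted from the minimum at the reactant end of the path, that is 1.9 kcal/mol lower, in electronic energy in the gas phase. Where functional and basis set are both exchanged, with B3LYP-D3(BJ)/def2-SVP as the reference, M06-2X/def2-TZVP//B3LYP-D3(BJ)/def2-SVP gives a barrier, counted from the minimum at the reactant end of the path, that is 3.5 kcal/mol higher, in electronic energy in the gas phase. When the functional alone is exchanged, with B3LYP-D3(BJ)/def2-SVP as the reference, PBE0-D3(BJ)/def2-SVP//B3LYP-D3(BJ)/def2-SVP moves the barrier, counted from the minimum at the reactant end of the path, by no more than 0.3 kcal/mol, in electronic energy in the gas phase: the two values count as about the same.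

What remains is where the step leads, once the ring is closed. The step has a -12.0 kcal/mol reaction energy between the minima at the two ends of the path, in electronic energy at ωB97M-V/def2-TZVP//B3LYP-D3(BJ)/def2-SVP in the gas phase. The calculation also gives a -1.0 kcal/mol reaction energy between the minima at the two ends of the path, in electronic energy at B3LYP-D3(BJ)/def2-SVP in the gas phase.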